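The bonds to be made and broken stand in the labelled reaction `C[Si](C)(C)C/[N:7]=[CH:4]/[N:6](C)[C:3](C)=O>>C[Si](C)(C)C[N:7]([C:3](C)=O)/[CH:4]=[N:6]/C`. The step drawn here, read from left to right, is a 1,3-shift of an acyl group between the two nitrogens of an amidine. C3-N7 forms and C3-N6 breaks: C3, the carbonyl carbon of the acetyl group, bearing its oxygen and a methyl group, passes from N6 to N7. In the reactant, N6 is an amide nitrogen with three single bonds: to C3, to a methyl group and to the methine carbon C4. C4 bears one hydrogen and is joined to N7 by a double bond. N7 is an imine nitrogen, and its other substituent is a trimethylsilylmethyl group, attached through the methylene carbon. In the product, N7 is the amide nitrogen, with single bonds to C3, to C4 and to that methylene carbon. N6-C4 rises to a double bond and C4-N7 drops to a single bond. The imine unit of the product therefore lies between C4 and N6, and the methyl group is the one substituent on that nitrogen. The barriers told here are electronic energies, all at B3LYP-D3(BJ)/def2-SVP; a solvent model enters by single points alone, on the geometries optimised in the gas phase; barriers are heights above the reactant at its lowest located minimum. The barrier of this step is 37.6 kcal/mol in the gas phase, 36.3 kcal/mol in a conductor-like polarizable continuum model of acetonitrile, a shift of -1.3 kcal/mol with the change of medium. Among the steps counted for the class, 86 in all, the barrier shifts by a median of -2.1 kcal/mol, in eight of ten steps by -3.8 kcal/mol to -0.8 kcal/mol; this step, itself counted, lies within that span. With a further step of the class in view, take 2.1 kcal/mol off its barrier in the gas phase to estimate the one in the conductor-like model of acetonitrile, plus or minus 1.7 kcal/mol, the span's greatest distance from the median; the margin takes up the spread of the shift: how near a continuum model comes to a real solvent is another matter; more than half of the median shift is margin here (1.7 kcal/mol of 2.1 kcal/mol): the direction carries to a further step, the size much less so. This step's barrier by the rule is 37.6 kcal/mol less 2.1 kcal/mol, which is 35.5 kcal/mol, beside 36.3 kcal/mol computed in the conductor-like model of acetonitrile; the two lie 0.8 kcal/mol apart, inside the margin; had nothing been taken off, 1.3 kcal/mol would lie between the two.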